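In `C=C(O)OC#N`, written with labels as `N#[C:9][O:3][C:5](O)=[CH2:7]`, the central carbon C5 carries three things: a hydroxyl group, the terminal methylene carbon C7 through a double bond, and the oxygen O3. O3 in turn holds the cyano carbon C9, whose nitrogen takes no part in the change. The product `N#[C:9][CH2:7][C:5](=[O:3])O` has the same atoms arranged otherwise, with the cyano group now on C7 and O3 as a carbonyl oxygen. Reading one drawing against the other, C7-C9 forms and O3-C9 breaks, while C5-O3 rises to a double bond and C5-C7 drops to a single bond. The cyano group thus passes from oxygen to carbon across C5, and at the saddle point the reacting atoms O3, C5, C7 and C9 form a ring of four atoms.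

The saddle point and the minima on both sides of it were optimised at B3LYP-D3(BJ)/def2-SVP in the gas phase; every other level enters as a single point on those structures. What remains open is a matter of numbers. How high is the barrier for this migration, what does each of the other levels make of it, and how large is the reaction energy at each of them?

For what comes next, energies are given in electronic energy at B3LYP-D3(BJ)/def2-SVP in the gas phase, unless something else is named, and a barrier is counted from the minimum at the reactant end of the path. As for the height of the saddle point, with the saddle point and the minima on both sides kept as optimised at B3LYP-D3(BJ)/def2-SVP, the barrier in electronic energy above the minimum at the reactant end of the path in the gas phase comes to 49.3 kcal/mol at B3LYP-D3(BJ)/def2-SVP, 49.2 kcal/mol at B3LYP/def2-SVP, 52.4 kcal/mol at M06-2X/def2-TZVP and 48.9 kcal/mol at ωB97M-V/def2-TZVP.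

The reaction energies are taken in the same order of levels. At the geometry's own level the calculation finds a -43.5 kcal/mol reaction energy in electronic energy between the minima at the two ends of the path at B3LYP-D3(BJ)/def2-SVP in the gas phase. With the dispersion term left out, the result is a -43.5 kcal/mol reaction energy in electronic energy between the minima at the two ends of the path at B3LYP/def2-SVP//B3LYP-D3(BJ)/def2-SVP in the gas phase. The next level returns a -41.6 kcal/mol reaction energy in electronic energy between the minima at the two ends of the path at M06-2X/def2-TZVP//B3LYP-D3(BJ)/def2-SVP in the gas phase, and the remaining one returns a -44.7 kcal/mol reaction energy in electronic energy between the minima at the two ends of the path at ωB97M-V/def2-TZVP//B3LYP-D3(BJ)/def2-SVP in the gas phase.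

There remain the shifts of the barrier against the geometry's own level. On the dispersion term, at B3LYP-D3(BJ)/def2-SVP, in electronic energy, the D3(BJ) dispersion term moves the barrier, counted from the minimum at the reactant end of the path, by 0.1 kcal/mol, which counts as about the same. For the second comparison, going from B3LYP-D3(BJ)/def2-SVP to M06-2X/def2-TZVP//B3LYP-D3(BJ)/def2-SVP, in electronic energy in the gas phase, raises the barrier, counted from the minimum at the reactant end of the path, by 3.1 kcal/mol. For the third, going from B3LYP-D3(BJ)/def2-SVP to ωB97M-V/def2-TZVP//B3LYP-D3(BJ)/def2-SVP, in electronic energy in the gas phase, moves the barrier, counted from the minimum at the reactant end of the path, by 0.4 kcal/mol, which counts as about the same.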